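I start with what the forecaster could see. It had the two drawn molecules, the product, the list of bonds that change, the method and the medium. It had no energy, no distance and no bond order from any calculation.

I name the players. In this step partner A is `[CH2:5]=[CH:7][OH:1]`, which bears O1, H1, C5 and C7, and partner B is `[H]/[N:8]=[C:9](/C)N`, which bears N8 and C9. The whole reaction is `[H]/[N:8]=[C:9](/C)N.[OH:1][CH:7]=[CH2:5]>>C[C:9](N)([NH2:8])[CH2:5][CH:7]=[O:1]`.

I read the structures. C9-C5 forms. N8-H1 forms. O1-H1 breaks. I trace H1, O1, C7, C5, C9 and N8, and I count a ring of six atoms. The hydroxyl group of one molecule ends up as an aldehyde, and the imine nitrogen ends up carrying one further hydrogen.

Now the forecaster's reasoning, taken step by step. The forecaster pictured the carbon-carbon bond and the proton transfer as one motion around that ring. It reasoned that C9 should be a poor electrophile, since two nitrogen atoms and a methyl group would push electron density onto it, though it was mistaken about the imine nitrogen N8, which pulls density away from C9. It thought that C5 would have limited nucleophilic power, because no extra donor stands on that carbon. The forecaster argued that neutral gas-phase additions with a cyclic proton shuttle should be costly, and it reasoned that the weak electrophile would push the cost further up. That was the route to its number for the barrier.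

Next, the position. The forecaster reasoned that the product would give up the amidine conjugation and would get an aminal centre and an aldehyde in exchange. It concluded that the step should be roughly thermoneutral, so it expected a central transition state.

Next, the geometry. The forecaster expected the new carbon-carbon contact to be stretched beyond that of an ordinary pericyclic rearrangement, because it thought that this bond would be only partly made. It pictured the proton roughly midway between O1 and N8. It expected the proton to lean toward O1, because it thought that the hydroxyl bond would be strong and, mistakenly, that N8 would turn basic only as C9 pyramidalizes; the imine nitrogen of an amidine is already strongly basic.

I move to the calculation. What does the saddle point look like? The calculation gives 2.51 Å for C9-C5 and 1.07 Å for N8-H1 and 1.62 Å for O1-H1 at the transition state. I want end points for scale. The calculation gives O1-H1 measuring 1.00 Å at the reactant end of the path. It also gives C9-C5 measuring 1.55 Å at the product end of the path and N8-H1 measuring 1.02 Å.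

How far has each bond gone? A convention comes in here: the bond orders are of Wiberg's kind, in the IAO basis and the charges are IAO charges. For the proton's two bonds, O1-H1 has made 80% of its change in bond order at the transition state, and N8-H1 has made 77% of its change in bond order. For the carbon-carbon bond, C9-C5 has made 25% of its change in bond order. Over the set, on average the three forming and breaking bonds stand at 61% of their change in bond order. On the sequence, along the path N8-H1 changes before C9-C5. On the shape of the path, the path runs in one stage.

Now I need energies, and I fix the convention: unless something else is named, an energy here is an electronic energy at B3LYP-D3(BJ)/def2-SVP in the gas phase, and a barrier is counted from the complex of the two partners. The calculation gives a barrier of 24.6 kcal/mol in electronic energy above the complex of the two partners at B3LYP-D3(BJ)/def2-SVP in the gas phase. From end to end it gives a reaction energy of -3.0 kcal/mol in electronic energy between the minima at the two ends of the path at B3LYP-D3(BJ)/def2-SVP in the gas phase.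

I go through the verdicts one at a time. On the barrier: the blind forecast of 31.0 kcal/mol for the barrier in electronic energy above the complex of the two partners at B3LYP-D3(BJ)/def2-SVP in the gas phase came out 6.4 kcal/mol too high. On the position of the saddle point: the blind forecast that the transition state would be central does not hold: the saddle point is late. On the carbon-carbon distance: the blind forecast of 2.15 Å for C9-C5 at the transition state came out 0.36 Å too short. On the proton's distance to nitrogen: the forecast of 1.35 Å for N8-H1 came out 0.28 Å too long.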